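Look first at what sits on the reacting carbons in `F/[CH:3]=[CH:9]/[CH:1]=[CH2:4].O=C[C:5](F)=[CH2:7]>>O=C[C@:5]1(F)[CH2:4][CH:1]=[CH:9][C@@H:3](F)[CH2:7]1`. In the four-carbon chain, C3 carries a fluorine and its neighbour C9 carries only hydrogen, while C4 at the other end is a bare methylene end. In the second molecule, C5 carries both a fluorine and the formyl group, and C7 is a bare methylene end. As drawn, from left to right, this step is a Diels-Alder reaction. The new bonds are C4-C5 and C3-C7. C1-C9 rises to a double bond, and C4-C1, C9-C3 and C5-C7 each drop to a single bond. The product is a six-membered ring in which C5 has become a quaternary carbon holding fluorine and formyl. The transition state taken up here is exo, with the formyl group s-cis to the C5-C7 double bond.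

From these structures the forecaster reasoned that the fluorines on C3 and C5 should each push the barrier up a little through polar repulsion and loss of conjugation. For the energy released, the forecaster argued that two pi bonds turning into two sigma bonds should be strongly downhill. It expected the new fluorinated quaternary centre and the lost conjugation to trim that somewhat.

For the figures ahead, unless something else is named, barriers are counted from the separated molecules and given in electronic energy, in the gas phase, at ωB97M-V/def2-TZVP//B3LYP-D3(BJ)/def2-SVP. The calculation arrives at a 17.6 kcal/mol barrier in electronic energy above the separated molecules at ωB97M-V/def2-TZVP//B3LYP-D3(BJ)/def2-SVP in the gas phase. The blind forecast of 18.0 kcal/mol for the barrier in electronic energy above the separated molecules at ωB97M-V/def2-TZVP//B3LYP-D3(BJ)/def2-SVP in the gas phase turned out 0.4 kcal/mol too high, which counts as a hit.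

That is one number for one saddle point, and other kinds of energy put it elsewhere. Zero-point energy comes next, and with it the step shows a 19.3 kcal/mol barrier in electronic energy with zero-point energy above the separated molecules at ωB97M-V/def2-TZVP//B3LYP-D3(BJ)/def2-SVP in the gas phase. Enthalpy is the next rung, with an 18.4 kcal/mol barrier in enthalpy above the separated molecules at ωB97M-V/def2-TZVP//B3LYP-D3(BJ)/def2-SVP in the gas phase. The quantity a rate is worked out from is the cost of reaching the transition state from the starting molecules once heat and entropy are both counted in. The plain harmonic treatment yields a 32.4 kcal/mol barrier in free energy (harmonic, 1 atm) above the separated molecules at ωB97M-V/def2-TZVP//B3LYP-D3(BJ)/def2-SVP in the gas phase. Handling the low modes after Grimme brings a 32.7 kcal/mol barrier in free energy (low modes after Grimme, 1 atm) above the separated molecules at ωB97M-V/def2-TZVP//B3LYP-D3(BJ)/def2-SVP in the gas phase. The standard state is the remaining choice. On the harmonic route it brings a 30.5 kcal/mol barrier in free energy (harmonic, 1 M) above the separated molecules at ωB97M-V/def2-TZVP//B3LYP-D3(BJ)/def2-SVP in the gas phase. On the low-mode route it brings a 30.9 kcal/mol barrier in free energy (low modes after Grimme, 1 M) above the separated molecules at ωB97M-V/def2-TZVP//B3LYP-D3(BJ)/def2-SVP in the gas phase.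

Now to where the step leads. The path has a reaction energy of -42.2 kcal/mol in electronic energy between the minima at the two ends of the path at B3LYP-D3(BJ)/def2-SVP in the gas phase. The same path has a reaction energy of -47.7 kcal/mol in electronic energy between the minima at the two ends of the path at ωB97M-V/def2-TZVP//B3LYP-D3(BJ)/def2-SVP in the gas phase. The two sides have a reaction energy of -48.8 kcal/mol in electronic energy between the separate, relaxed molecules of the two sides at ωB97M-V/def2-TZVP//B3LYP-D3(BJ)/def2-SVP in the gas phase. The blind forecast of -38.0 kcal/mol for the reaction energy in electronic energy between the separate, relaxed molecules of the two sides at ωB97M-V/def2-TZVP//B3LYP-D3(BJ)/def2-SVP in the gas phase turned out 10.8 kcal/mol too high.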